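The bonds that have to break in `COc1ccccc1[C@:6]1(C)[CH2:8][C:9](=O)[O:3]1>>COc1ccccc1[C:6](C)=[O:3].O=[C:9]=[CH2:8]` are C8-C6 and O3-C9, and the bonds to be made are the double bonds C8-C9 and C6-O3, each built on a single bond already drawn in the reactant. The step drawn here, read from left to right, is a [2+2] cycloreversion of a beta-lactone to a ketene and a carbonyl compound.

The reactant `COc1ccccc1[C@:6]1(C)[CH2:8][C:9](=O)[O:3]1` is one neutral molecule that holds a four-membered ring. The ring atoms run C6, C8, C9, O3 and back to C6. C6 carries no hydrogen: besides its ring bonds to C8 and O3, it holds a methyl group and an aromatic ring, and it is drawn as a stereocentre. That aromatic ring bears a methoxy group on the carbon next to the one bonded to C6, the ortho position. C8 is a methylene carbon with two hydrogens, and it sits between C6 and C9 in the ring. C9 is the carbonyl carbon of the lactone, with a doubly bonded oxygen outside the ring and single bonds to C8 and O3. O3 is the ring oxygen, singly bonded to C6 and C9.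

All four ring bonds take part. C8-C6 breaks and O3-C9 breaks, which opens the ring and splits the one molecule into two. C6-O3 rises to a double bond, and O3 is now the oxygen of the ketone `COc1ccccc1[C:6](C)=[O:3]`, where C6 keeps its methyl group and its aromatic ring. C8-C9 rises to a double bond, which gives the ketene `[CH2:8]=[C:9]=O`: C8 is now a methylene end, and C9 bears two double bonds, one to C8 and one to its oxygen. The methoxy group and the bonds to hydrogen stay as drawn.

In this class one molecule passes through the saddle point; level, geometries and harmonic frequencies: B3LYP-D3(BJ)/def2-SVP; an ideal gas, 298.15 K, 1 atm; barriers count from the reactant at its lowest located minimum. From electronic to Gibbs free energy a barrier adds three changes: zero-point energy, thermal enthalpy, and entropy times minus the temperature. In electronic energy 48.7 kcal/mol, in free energy 45.1 kcal/mol: this reaction's correction comes to -3.6 kcal/mol. By itself the entropy term is -1.1 kcal/mol: on one molecule's way to the saddle point, translation and nearly all rotation stay as they were. 166 reactions of the class are counted: their median correction is -3.4 kcal/mol, and four of five run from -4.2 kcal/mol to -2.7 kcal/mol; here it lies inside that range. A margin of 0.8 kcal/mol around the electronic barrier less 3.4 kcal/mol took in at least four in five of these reactions: keep it for a further reaction. 48.7 kcal/mol less 3.4 kcal/mol leaves 45.3 kcal/mol; computed: 45.1 kcal/mol; the gap, 0.2 kcal/mol, lies inside the margin.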